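`Cl[c:3]1o[cH:4][cH:6][cH:8]1.COC(=O)[C:7](Br)=[CH2:1]`

Student: When someone quotes the barrier of this cycloaddition, which number do they mean?

Tutor: Start with the bonds. C3-C1 forms and C4-C7 forms, joining `Cl[c:3]1[cH:8][cH:6][cH:4]o1` to `[CH2:1]=[C:7](Br)C(=O)OC` and giving `COC(=O)[C@@:7]1(Br)[CH2:1][C@:3]2(Cl)[CH:8]=[CH:6][C@H:4]1O2`. Within the furan, C3-C8 drops to a single bond, C6-C4 drops to a single bond, and C8-C6 rises to a double bond. In the acrylate, C1-C7 drops to a single bond. C3 carries the chlorine; C7 carries the bromine and the ester group. The reacting atoms form a ring of six at the transition state, which is exo and has the ester carbonyl group s-cis to the reacting C1-C7 double bond.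

How high is that saddle point, and how does the answer depend on the kind of energy and on the level of theory? A convention is needed before any number: barriers are counted from the separated molecules; unless something else is named they are given in electronic energy, in the gas phase, at ωB97M-V/def2-TZVP//B3LYP-D3(BJ)/def2-SVP. Under that convention the calculation finds an 18.4 kcal/mol barrier in electronic energy above the separated molecules at ωB97M-V/def2-TZVP//B3LYP-D3(BJ)/def2-SVP in the gas phase.

Now we go through the kinds of energy in turn. With the vibrational ground state included, going from electronic energy to electronic energy with zero-point energy at B3LYP-D3(BJ)/def2-SVP in the gas phase moves the barrier, counted from the separated molecules, by 0.9 kcal/mol, which counts as about the same. For the thermal part, going from electronic energy to enthalpy at B3LYP-D3(BJ)/def2-SVP in the gas phase moves the barrier, counted from the separated molecules, by 0.5 kcal/mol, which counts as about the same. What happens in free energy? Here going from electronic energy to free energy (harmonic, 1 atm) at B3LYP-D3(BJ)/def2-SVP in the gas phase raises the barrier, counted from the separated molecules, by 14.5 kcal/mol, and the computed result is a 32.9 kcal/mol barrier in free energy (harmonic, 1 atm) above the separated molecules at ωB97M-V/def2-TZVP//B3LYP-D3(BJ)/def2-SVP in the gas phase.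

The harmonic entropy of soft vibrations can be treated differently. In the treatment after Grimme, each vibration's entropy is placed between that of a harmonic oscillator and that of a free rotor, moving toward the rotor as the vibration gets softer, while zero-point energy and enthalpy stay harmonic. With it the saddle point stands as a 33.4 kcal/mol barrier in free energy (low modes after Grimme, 1 atm) above the separated molecules at ωB97M-V/def2-TZVP//B3LYP-D3(BJ)/def2-SVP in the gas phase. With the other standard state it becomes a 31.5 kcal/mol barrier in free energy (low modes after Grimme, 1 M) above the separated molecules at ωB97M-V/def2-TZVP//B3LYP-D3(BJ)/def2-SVP in the gas phase.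

Next, the level of theory, with the geometries kept as they are: on the geometries optimised at B3LYP-D3(BJ)/def2-SVP, the saddle point's and those of the minima on both sides, the barrier in electronic energy above the separated molecules in the gas phase comes to 14.0 kcal/mol at B3LYP-D3(BJ)/def2-SVP, 23.6 kcal/mol at B3LYP/6-31G(d), 10.8 kcal/mol at PBE0-D3(BJ)/def2-SVP and 18.4 kcal/mol at ωB97M-V/def2-TZVP. Against the geometry's own level, in electronic energy in the gas phase, the change from B3LYP-D3(BJ)/def2-SVP to B3LYP/6-31G(d)//B3LYP-D3(BJ)/def2-SVP raises the barrier, counted from the separated molecules, by 9.6 kcal/mol. For the remaining functional, in electronic energy in the gas phase, the change from B3LYP-D3(BJ)/def2-SVP to PBE0-D3(BJ)/def2-SVP//B3LYP-D3(BJ)/def2-SVP lowers the barrier, counted from the separated molecules, by 3.2 kcal/mol.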